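What the forecaster had in front of it was a drawing and a list of the bonds that change; every computed energy, length and bond order lay out of its sight. The step as drawn is `C[C@@:6]1(C(F)(F)F)[CH2:3][O:5][C:1]1=O>>C[C:6](C(F)(F)F)=[CH2:3].O=[C:1]=[O:5]`. The step drawn here, read from left to right, is a loss of carbon dioxide from a beta-lactone ([2+2] cycloreversion to an alkene).

The reactant holds a four-membered ring with a carbonyl oxygen on it. Its ring atoms are C6, C3, O5 and C1, and C1 closes the ring back to C6. C6 is a quaternary carbon bearing a methyl group and a trifluoromethyl group, C3 is a methylene, O5 is the ring oxygen and C1 is the carbonyl carbon. Read across the arrow, C6-C1 and C3-O5 break, C6-C3 rises to a double bond and O5-C1 rises to a double bond. So the ring comes apart into two fragments, C6 with C3 and O5 with C1. One fragment is the alkene, which keeps the methyl group and the trifluoromethyl group on C6 and has C3 as its methylene end. The other fragment is carbon dioxide.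

From this drawing the forecaster reasoned toward three things: a barrier, two stretched distances and a position along the path. It reasoned that the more polarizable C3-O5 would stretch further than C6-C1. The lone pairs on the ring oxygen should assist that rupture by pushing toward the carbonyl. Carboxylate character was thought to build on the O5 and C1 fragment. Positive character should gather at C3. The forecaster judged that C6-C1 would stretch to a lesser degree at the transition state. A methyl group on C6 should help the developing double bond. The forecaster argued that the trifluoromethyl group would make C6 a poor partner for any positive charge. A bare methylene at C3 should offer no stabilisation of positive character either. The forecaster concluded that these effects would push the barrier up. The transition state should sit near the middle of the path, neither clearly like the reactant nor clearly like the products.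

Those expectations can now be set against the calculation one at a time. The opening question is the height of the climb from the lactone. Energies are given in electronic energy at ωB97M-V/def2-TZVP//B3LYP-D3(BJ)/def2-SVP in the gas phase, unless something else is named, and a barrier is counted from the minimum at the reactant end of the path. For this ring opening the calculation yields a 44.1 kcal/mol barrier in electronic energy above the minimum at the reactant end of the path at ωB97M-V/def2-TZVP//B3LYP-D3(BJ)/def2-SVP in the gas phase. The blind forecast of 47.0 kcal/mol for the barrier in electronic energy above the minimum at the reactant end of the path at ωB97M-V/def2-TZVP//B3LYP-D3(BJ)/def2-SVP in the gas phase came out 2.9 kcal/mol too high. The next matter is the energy of the whole step. Across it comes a -15.3 kcal/mol reaction energy in electronic energy between the minima at the two ends of the path at ωB97M-V/def2-TZVP//B3LYP-D3(BJ)/def2-SVP in the gas phase.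

The reaction coordinate appears as a single imaginary frequency of 881i cm-1. Along that coordinate, the path has a single stage. Geometry comes next, one breaking bond at a time, beginning with the carbon-carbon bond of the ring. The optimised structures have a C6-C1 distance of 1.55 Å at the reactant end of the path and a C6-C1 distance of 1.89 Å at the transition state. The forecast of 1.85 Å for C6-C1 came out 0.04 Å too short, which counts as a hit. The carbon-oxygen bond of the ring is the other one to examine. Here the calculation has a C3-O5 distance of 1.46 Å at the reactant end of the path and then a C3-O5 distance of 2.02 Å at the transition state. The forecast of 2.15 Å for C3-O5 came out 0.13 Å too long, which counts as a hit.

Bond orders are the next measure. By bond order is meant the Wiberg bond order in the IAO basis, by charge the IAO charge, at B3LYP-D3(BJ)/def2-SVP. The two breaking bonds stand at a bond order of 0.44 for C6-C1 at the transition state and a bond order of 0.30 for C3-O5. The other two ring bonds carry a bond order of 1.27 for C6-C3 and a bond order of 1.48 for O5-C1. The motion at the top of the climb is apportioned as well: C6-C1 makes up 68% of the stretching of the two breaking bonds in the imaginary mode, and C3-O5 makes up 32% of the stretching of the two breaking bonds in the imaginary mode. On the scale of the whole change, C6-C1 has covered 51% of the way to its product bond order at the transition state, while C3-O5 has covered 68% of the way to its product bond order. At the transition state, C6-C1 is less advanced than C3-O5. For the pair, the two breaking bonds have made 59% of their change in bond order on average at the transition state. As for where along the path the structure stands, the blind forecast that the transition state would be central holds: the transition state is central.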